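`CO[C:9]1=[C:1](F)[CH2:6][O:3][C:5](=O)[CH2:7]1`

You have six bonds to follow in this step, C7-C5, C6-O3, C7-C9, C1-C6, O3-C5 and C9-C1, and here they are as drawn: `CO[C:9]1=[C:1](F)[CH2:6][O:3][C:5](=O)[CH2:7]1>>CO[C:9]([C:1](F)=[CH2:6])=[CH2:7].O=[C:5]=[O:3]`. The step drawn here, read from left to right, is a retro-hetero-Diels-Alder loss of carbon dioxide from a 3,6-dihydro-2-pyranone to a diene.

What are you looking at on the left? The reactant is a six-membered ring of five carbons and one oxygen, running C9, C1, C6, O3, C5, C7 and back to C9. C9 and C1 share the ring's carbon-carbon double bond. C9 carries a methoxy group, and C1 carries a fluorine. C6 and C7 are the two methylene carbons of the ring: C6 stands between C1 and O3, and C7 stands between C5 and C9. C5 is the carbonyl carbon of a cyclic ester, with a doubly bonded oxygen outside the ring and O3 as the ring oxygen.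

Which bonds have to go? C7-C5 breaks, and C6-O3 breaks. What does that do to the ring? It cuts the ring into two pieces: O3 with C5, and the chain of four carbons C6, C1, C9 and C7. Each remaining change is in the order of a bond already present. C7-C9 rises to a double bond, C1-C6 rises to a double bond, and C9-C1 drops to a single bond. O3-C5 rises to a double bond.

And on the right? You have an open-chain diene with methylene ends at C6 and C7, and carbon dioxide, in which C5 now bears two doubly bonded oxygens.

On geometries from B3LYP-D3(BJ)/def2-SVP throughout: electronic energies in the gas phase, with barriers from the reactant at its lowest located minimum. At M06-2X/def2-TZVP this step's barrier is 39.2 kcal/mol, at ωB97M-V/def2-TZVP 36.9 kcal/mol: a move by -2.3 kcal/mol. The 476 steps of its class computed alike show -1.4 kcal/mol in the median for that change, eight of ten between -1.8 kcal/mol and -0.9 kcal/mol: this step lies under the lower end of that span. Add the class's median to a barrier at M06-2X/def2-TZVP: in eight of ten or more of these steps the sum lay within 0.5 kcal/mol of the barrier at ωB97M-V/def2-TZVP; on a next step of the class allow for as much. Held against this step: the sum, 37.8 kcal/mol, lies 0.9 kcal/mol from the barrier at ωB97M-V/def2-TZVP, 36.9 kcal/mol: outside the allowance.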